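Where on the road from ring to free dinitrogen does the saddle point of this step sit? The drawn step: `CCOC[C@@:9]1([Cl:8])[N:2]=[N:3]1>>CCOC[C:9][Cl:8].[N:2]#[N:3]`. The step drawn here, read from left to right, is a loss of dinitrogen from a diazirine to a carbene.

Reading the drawing, the reactant has a three-membered ring. The ring holds C9, N2 and N3, with N2-N3 drawn double. C9 also bears the chlorine Cl8 and an ethoxymethyl chain, and both stay on it in the product. Two bonds break, C9-N2 and C9-N3, and no new bond is drawn between separate atoms. N2-N3 is triple on the product side. C9-Cl8 is drawn single on both sides.

Open points for me: do the two ring bonds go in a single event, or is there a stop between ring and carbene? The path runs in one stage.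

Now the saddle point itself, which has a single imaginary frequency of 511i cm-1. The ring starts with C9-N2 measuring 1.45 Å at the reactant end of the path and C9-N3 measuring 1.45 Å. The two bonds then show C9-N2 at 1.77 Å and C9-N3 at 2.07 Å at the transition state.

A note for the bookkeeping: charges are IAO charges and bond orders are Wiberg bond orders in the IAO basis, at B3LYP-D3(BJ)/def2-SVP. How far has each breaking bond come in electronic terms? C9-N2 stands at 35% of its change in bond order at the transition state, and C9-N3 stands at 49% of its change in bond order. What about the two bonds drawn outside the breaking pair? The calculation has N2-N3 with a bond order of 2.40, beside C9-Cl8 with a bond order of 1.17.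

Does charge collect on the carbon that is being left behind? The ring carbon has a charge of 0.13 e on C9 at the reactant end of the path, set against a charge of -0.08 e on C9 at the transition state.

So, back to the opening question: this is a central transition state.

Last come the energies. For these, barriers are counted from the reactant at its lowest located minimum; unless something else is named they are given in electronic energy with zero-point energy, in the gas phase, at ωB97M-V/def2-TZVP//B3LYP-D3(BJ)/def2-SVP. How high is the pass? The ring has to clear a barrier of 31.6 kcal/mol in electronic energy with zero-point energy above the reactant at its lowest located minimum at ωB97M-V/def2-TZVP//B3LYP-D3(BJ)/def2-SVP in the gas phase. And where does the step end? It ends at a reaction energy of 3.0 kcal/mol in electronic energy with zero-point energy between the separate, relaxed molecules of the two sides at ωB97M-V/def2-TZVP//B3LYP-D3(BJ)/def2-SVP in the gas phase.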